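At the reactant end of the path every atom is bonded as drawn: `c1n[cH:3][n:9][n:1][cH:5]1.c1ccc(CC[C:8]#[CH:2])cc1>>c1ccc(CC[c:8]2[cH:5]cn[cH:3][cH:2]2)cc1.[N:1]#[N:9]`. The ring `c1[cH:5][n:1][n:9][cH:3]n1` holds six atoms, three of them nitrogen. The other molecule, `[CH:2]#[C:8]CCc1ccccc1`, is an alkyne with a two-carbon chain ending in a phenyl ring. In the labelled ring, N1 and N9 are bonded to each other, C5 is bonded to N1 and C3 is bonded to N9, so the pair N1 and N9 stands between C5 and C3. In the alkyne, C8 bears the chain, C2 bears hydrogen, and the triple bond joins them. As drawn, C5-C8 and C3-C2 are the new bonds, C5-N1 and N9-C3 break, N1 and N9 leave as dinitrogen, and C8 and C2 take their place in the ring.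

As drawn, from left to right, this step is a Diels-Alder reaction of a triazine or pyridazine with an alkyne in which dinitrogen leaves in the same kinetic step. From the saddle point the path followed at this level leads down to the aromatic ring and dinitrogen and passes the bicyclic adduct's geometry without stopping at a minimum.

The drawing gives neither an energy nor an order of events, and a careful reader takes neither from it. The setting, unless another is named: electronic energy, B3LYP-D3(BJ)/def2-SVP, the gas phase, with a barrier measured from the complex of the two partners. The charges are IAO charges and the bond orders are of Wiberg's kind, in the IAO basis.

Where does the transition state lie? 18% of the stretch of the path in which the bonds change lies before the transition state. How far have the four bonds come at that saddle? The four forming and breaking bonds have made 20% of their change in bond order at the transition state, on average: by that measure (under 40% early, over 60% late) it is early; where it lies on the way, in per cent of the stretch, is another measure. And the atoms themselves: how far apart are C5 and C8, C3 and C2, C5 and N1, N9 and C3? The point at 18% of the stretch of the path in which the bonds change has an electronic energy at B3LYP-D3(BJ)/def2-SVP in the gas phase of 25.7 kcal/mol above the complex of the two partners, with 2.25 Å for C5-C8 (bond order 0.30), 2.11 Å for C3-C2 (0.38), 1.38 Å for C5-N1 (1.28), 1.39 Å for N9-C3 (1.22). How high is the barrier from the complex? The calculation gives a 25.7 kcal/mol barrier at B3LYP-D3(BJ)/def2-SVP in the gas phase, in electronic energy, above the complex of the two partners. Beside it stands a 27.1 kcal/mol barrier at ωB97M-V/def2-TZVP//B3LYP-D3(BJ)/def2-SVP in the gas phase, in electronic energy, above the complex of the two partners.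

The path runs in two stages through a single transition state, with no minimum between them. Do the four bonds change together, or one after the other? Along the path C5-C8 changes before C5-N1, and along the path N9-C3 lags behind C3-C2. Do the two breaking bonds part company? Along the path C5-N1 and N9-C3 change together. At the saddle, is either of them ahead? N9-C3 and C5-N1 are about equally far along at the transition state. Where do C5-C8 and C5-N1 reach the middle of their change? C5-C8 reaches half of its change at 34% of the stretch of the path in which the bonds change, and C5-N1 reaches half of its change at 65% of that stretch. And C3-C2 and N9-C3? C3-C2 reaches half of its change at 30% of that stretch, and N9-C3 reaches half of its change at 65% of that stretch.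

What is left of C5-N1 and N9-C3 further along the path? The point at 76% of the stretch of the path in which the bonds change has an electronic energy at B3LYP-D3(BJ)/def2-SVP in the gas phase of 31.0 kcal/mol below the complex of the two partners, with 1.45 Å for C5-C8 (bond order 1.16), 1.45 Å for C3-C2 (1.17), 1.88 Å for C5-N1 (0.45), 1.88 Å for N9-C3 (0.45). The point at 76% of that stretch is not the path's end: its energy stands 64.7 kcal/mol above the minimum at the product end of the path. For the whole step the calculation finds a reaction energy of -95.7 kcal/mol at B3LYP-D3(BJ)/def2-SVP in the gas phase, in electronic energy, between the minima at the two ends of the path.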